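On seeing the structures, the forecaster thought of a methyl group that would have to bridge two atoms at once. The reactant `[H]/N=[N:8]/[CH:2](O)[C:1](=C)[CH3:9]` carries that methyl carbon, C9, on C1, and the neighbouring carbon C2 bears the hydroxyl group and the diazene nitrogen N8. The products are `C=[C:1]=[CH:2]O` and `[H]/N=[N:8]/[CH3:9]`. Read off the drawings, C9-N8 forms, C9-C1 breaks and C2-N8 breaks, while C2-C1 rises to a double bond. The four reacting atoms C9, C1, C2 and N8 close a ring of four at the transition state.

The forecaster reasoned that a saturated carbon handed over within such a ring would be intrinsically costly. It reasoned that the methyl group has neither a lone pair nor a pi system to support the bridged arrangement, so that a single sigma-type orbital would have to hold both partners with poor overlap at acute angles. The forecaster pictured help only from the pi systems on either side of the ring, and it thought that the hydroxyl group would soften the cost slightly. On the position of the saddle point, the forecaster judged that the product pair would not be strongly stabilised against the reactant. From this the forecaster concluded that the transition state should be central. The forecaster expected the breaking and the forming bond to the methyl carbon to be stretched to the same length.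

The geometry comes before any energy. The calculation gives C9-N8 at 2.00 Å and C9-C1 at 2.29 Å and C2-N8 at 1.86 Å at the transition state. For the electronic description of the ring a convention is needed: charges are IAO charges and bond orders are Wiberg bond orders in the IAO basis, at B3LYP-D3(BJ)/def2-SVP on the data set's geometries. At the methyl carbon the calculation gives C9-N8 with a bond order of 0.52 at the transition state and C9-C1 with a bond order of 0.36. On the other side of the ring it gives C2-N8 with a bond order of 0.53 and C2-C1 with a bond order of 1.28. On how far each bond has come: C9-N8 has made 50% of its change in bond order, C9-C1 has made 65% of its change in bond order, and C2-N8 has made 45% of its change in bond order. For the two breaking bonds the comparison can be stated: at the transition state, C2-N8 is less advanced than C9-C1. As an average, the three forming and breaking bonds have made 53% of their change in bond order on average at the transition state, and the calculation gives a synchronicity of 0.89 at the transition state. The charges of the migrating group and its acceptor are also available: the calculation finds C9 with a charge of -0.36 e at the transition state and N8 with a charge of -0.05 e.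

The question of height needs its convention as well: unless something else is named, an energy here is an electronic energy at B3LYP-D3/TZVP in the gas phase, and a barrier is counted from the reactant as the data set optimised it on its own. The energies are the RGD1 data set's own, at B3LYP-D3/TZVP; the set assigned the saddle point to this reaction with a trained classifier and reports no path followed from it at a DFT level; bond orders and charges are ours, at B3LYP-D3(BJ)/def2-SVP on the data set's geometries. What is shown about the link between this saddle point and the two sides is what that statement covers. For the forward direction the calculation gives a barrier of 97.9 kcal/mol in electronic energy at B3LYP-D3/TZVP in the gas phase (above the reactant as the data set optimised it on its own). Between the two sides it gives a reaction energy of 44.0 kcal/mol in electronic energy at B3LYP-D3/TZVP in the gas phase (between the molecules of the two sides, each as the data set optimised it on its own). For the back reaction, in which the two product molecules recombine, it gives a reverse barrier of 53.9 kcal/mol in electronic energy at B3LYP-D3/TZVP in the gas phase (above the separate products, each as the data set optimised it on its own).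

The guesses can now be held against these values one by one. On the position of the saddle point, the blind forecast that the transition state would be central holds: the saddle point is central. On the forming bond to nitrogen, the blind forecast of 2.05 Å for C9-N8 at the transition state came out 0.05 Å too long, which counts as a hit. On the breaking bond of the methyl carbon, the forecast of 2.05 Å for C9-C1 came out 0.24 Å too short. On the height, the blind forecast of 63.0 kcal/mol for the barrier in electronic energy at B3LYP-D3/TZVP in the gas phase (above the reactant as the data set optimised it on its own) came out 34.9 kcal/mol too low.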